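What the forecaster could see was the pair of reactants, the product side and the bonds that change; what it could not see was any number from the calculation. The step as drawn is `c1(-c2cn(nc2)C)c(ccc(-c2cn[n:5]c3c2ncn3CC)c1)F.c1cc(F)ccc1[CH2:2][Br:8]>>CCn1cnc2c(cn[n+:5]([CH2:2]c3ccc(cc3)F)c12)-c1ccc(c(-c2cnn(C)c2)c1)F.[Br-:8]`. The step is a halide displacement at carbon by the ring nitrogen of a pyridine-type ring. Between the two sides N5-C2 forms and C2-Br8 breaks. Two neutral reactants stand on the left, and on the right stand a cation with a formal positive charge on N5 and a bromide anion.

The forecaster reasoned that N5 would attack C2 from the back with its lone pair and expel bromide. It thought that a cation and an anion forming from neutral molecules would make the step strongly uphill. It pictured a transition state carrying substantial charge separation, and it concluded that this transition state should be late. The forming nitrogen-carbon bond should be well developed there, and the carbon-bromine bond should be clearly stretched. The forecaster expected the benzylic carbon to favour a somewhat looser transition state and a lower electronic barrier. It judged N5 to be a moderately good nucleophile. The benzyl group meeting the side of the ring that bears the ethyl group should raise the barrier. The forecaster assumed that dispersion and dipole attraction would offset part of the intrinsic electronic cost. It reasoned that joining two molecules into one would add an entropic penalty to the free energy. The forecaster concluded with one figure for the barrier and one length for each changing bond.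

Both energies and geometries were computed with a neural network potential named OrbMol v2. For the energies below, the measure is gas-phase free energy (1 atm, 298 K, Grimme's treatment of low modes), from the isolated molecules, if nothing else is said. The computation gives a barrier of 38.2 kcal/mol. The blind guess of 27.0 kcal/mol for the barrier came out 11.2 kcal/mol too low. The path started from a single initial conformer.

GFN2-xTB yielded charges and Wiberg bond orders. On charge, the substrate has given up charge at the transition state, and the fluorobenzyl bromide has taken up charge at the transition state. The calculation assigns C2-Br8 with a bond order of 0.43 at the saddle point and N5-C2 with a bond order of 0.33.

Turning to distances, the optimised structures have C2-Br8 of length 1.97 Å at the path's start and C2-Br8 measuring 2.60 Å at the transition state. The guess of 2.50 Å for C2-Br8 ended up 0.10 Å too short. For the other bond, the structures show N5-C2 of length 1.49 Å at the path's end and N5-C2 measuring 1.98 Å at the saddle. The forecast of 2.05 Å for N5-C2 came out 0.07 Å too long. The potential was fitted to ωB97M-V/def2-TZVPD.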